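Two bonds have to be made in `Cl[C:2]#[N+:5][N-:1]c1ccccc1.Fc1cc(F)cc([C:8]#[N:7])c1>>Fc1cc(F)cc(-[c:8]2[n:1](-c3ccccc3)[n:5][c:2](Cl)[n:7]2)c1`: C2-N7 and N1-C8. As drawn, no bond is lost outright. C2 carries the chlorine atom and is joined to N5, N5 is joined to N1, and N1 carries the phenyl group, so the chlorine-bearing molecule offers its two ends, C2 and N1, to its partner. In the other molecule the cyano group offers N7 and C8, and C8 stands on the ring with the two fluorine atoms. C2 meets N7 and N1 meets C8, so the product holds a five-membered ring of C2, N5, N1, C8 and N7, with chlorine on C2, the phenyl group on N1 and the difluorophenyl group on C8. As drawn, from left to right, this step is a 1,3-dipolar cycloaddition of a nitrile imine to a cyano group.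

At the saddle point the reacting atoms C2, N5, N1, C8 and N7 form a ring. This saddle point and the minima on both sides were optimised at B3LYP-D3(BJ)/def2-SVP, and each further level here is a single point on those structures. How high does the saddle point stand at that level? What does the count from the complex of the two partners give? And how far does the barrier differ at the other levels?

Unless something else is named, an energy here is an electronic energy at B3LYP-D3(BJ)/def2-SVP in the gas phase and a barrier is counted from the separated molecules. For the step as drawn, the calculation finds a barrier of 1.0 kcal/mol in electronic energy above the separated molecules at B3LYP-D3(BJ)/def2-SVP in the gas phase. The minimum on the reactant side is a complex of the two partners, and from it the path has a barrier of 11.5 kcal/mol in electronic energy above the complex of the two partners at B3LYP-D3(BJ)/def2-SVP in the gas phase. Counted from the complex of the two partners the barrier in electronic energy at B3LYP-D3(BJ)/def2-SVP in the gas phase is 10.5 kcal/mol higher than counted from the separated molecules. One caution: in a basis of this size each partner borrows the other's basis functions once the two are close, which lowers the complex and the transition state by a few kcal/mol against the separated molecules (basis-set superposition). Between the two ends of the step lies a reaction energy of -84.4 kcal/mol in electronic energy between the separate, relaxed molecules of the two sides at B3LYP-D3(BJ)/def2-SVP in the gas phase.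

The next level is B3LYP/6-31G(d). Its single point yields a barrier of 10.8 kcal/mol in electronic energy above the separated molecules at B3LYP/6-31G(d)//B3LYP-D3(BJ)/def2-SVP in the gas phase. With B3LYP-D3(BJ)/def2-SVP as the reference, B3LYP/6-31G(d)//B3LYP-D3(BJ)/def2-SVP gives a barrier, counted from the separated molecules, that is 9.8 kcal/mol higher, in electronic energy in the gas phase. For the two ends of the step, this single point yields a reaction energy of -75.5 kcal/mol in electronic energy between the separate, relaxed molecules of the two sides at B3LYP/6-31G(d)//B3LYP-D3(BJ)/def2-SVP in the gas phase.

The remaining level is ωB97M-V/def2-TZVP. Its single point yields a barrier of 5.4 kcal/mol in electronic energy above the separated molecules at ωB97M-V/def2-TZVP//B3LYP-D3(BJ)/def2-SVP in the gas phase. With B3LYP-D3(BJ)/def2-SVP as the reference, ωB97M-V/def2-TZVP//B3LYP-D3(BJ)/def2-SVP gives a barrier, counted from the separated molecules, that is 4.4 kcal/mol higher, in electronic energy in the gas phase. For the two ends of the step, this single point yields a reaction energy of -89.3 kcal/mol in electronic energy between the separate, relaxed molecules of the two sides at ωB97M-V/def2-TZVP//B3LYP-D3(BJ)/def2-SVP in the gas phase.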